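`C[C:3](=O)[O:4][C:7](=O)[NH2:5]`

Student: When somebody quotes a barrier for this loss of carbon dioxide, how much does the number depend on the level that stands behind it?

Tutor: Let us begin with the ring in which the bonds change. At the saddle point the reacting atoms C3, O4, C7 and N5 form a ring of four atoms. To see where that ring comes from, read the starting material, `C[C:3](=O)[O:4][C:7](=O)[NH2:5]`. The acetyl carbon C3 carries a methyl group and a carbonyl oxygen, and it is joined through O4 to the carbamoyl carbon C7. C7 in turn carries its own carbonyl oxygen and the amino nitrogen N5. Thus C3, O4, C7 and N5 make a chain of four atoms in the reactant, and its two ends, C3 and N5, are unconnected there.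

Now read the products, `C[C:3](=O)[NH2:5]` and `O=[C:7]=[O:4]`. In the amide, N5 sits on C3, so C3-N5 forms. O4 has left the acetyl carbon, so C3-O4 breaks. The nitrogen has left the carbamoyl carbon, so C7-N5 breaks. What remains of the middle of the chain is C7 with two oxygens, and C7-O4 rises to a double bond. The amino group keeps both of its hydrogens throughout; it simply changes the carbon to which it is attached.

That is all the drawing tells us. It leaves open two questions. How high is the climb to this four-membered arrangement? And how does the answer move when the same structures are evaluated with another functional and another basis set?

Before any number, the convention: energies are given in electronic energy at B3LYP-D3(BJ)/def2-SVP in the gas phase, unless something else is named, and a barrier is counted from the minimum at the reactant end of the path. The saddle point and the minima on both sides of it were optimised there, and every other level is a single point on those geometries.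

For the geometry's own level the calculation gives a barrier of 39.0 kcal/mol in electronic energy above the minimum at the reactant end of the path at B3LYP-D3(BJ)/def2-SVP in the gas phase. The two ends of the path are separated by a reaction energy of -7.0 kcal/mol in electronic energy between the minima at the two ends of the path at B3LYP-D3(BJ)/def2-SVP in the gas phase.

Take the same functional and basis set next, with the dispersion term left off. The calculation then gives a barrier of 40.0 kcal/mol in electronic energy above the minimum at the reactant end of the path at B3LYP/def2-SVP//B3LYP-D3(BJ)/def2-SVP in the gas phase, and beside it a reaction energy of -7.2 kcal/mol in electronic energy between the minima at the two ends of the path at B3LYP/def2-SVP//B3LYP-D3(BJ)/def2-SVP in the gas phase.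

Then comes a different functional with the triple-zeta basis. Here the calculation gives a barrier of 40.8 kcal/mol in electronic energy above the minimum at the reactant end of the path at M06-2X/def2-TZVP//B3LYP-D3(BJ)/def2-SVP in the gas phase. Against the starting level, going from B3LYP-D3(BJ)/def2-SVP to M06-2X/def2-TZVP//B3LYP-D3(BJ)/def2-SVP, in electronic energy in the gas phase, raises the barrier, counted from the minimum at the reactant end of the path, by 1.8 kcal/mol. For the products the calculation gives a reaction energy of -7.7 kcal/mol in electronic energy between the minima at the two ends of the path at M06-2X/def2-TZVP//B3LYP-D3(BJ)/def2-SVP in the gas phase.

The remaining functional uses that same triple-zeta basis. For it the calculation gives a barrier of 38.5 kcal/mol in electronic energy above the minimum at the reactant end of the path at ωB97M-V/def2-TZVP//B3LYP-D3(BJ)/def2-SVP in the gas phase, along with a reaction energy of -8.9 kcal/mol in electronic energy between the minima at the two ends of the path at ωB97M-V/def2-TZVP//B3LYP-D3(BJ)/def2-SVP in the gas phase. As for the shift, going from B3LYP-D3(BJ)/def2-SVP to ωB97M-V/def2-TZVP//B3LYP-D3(BJ)/def2-SVP, in electronic energy in the gas phase, moves the barrier, counted from the minimum at the reactant end of the path, by 0.4 kcal/mol, which counts as about the same.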